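A: Start from the drawing, `[CH2:13]=[CH:5][CH2:7][O:6][c:11]1[cH:3][cH:9][c:12](C#N)[cH:4][cH:8]1`. An allyl ether oxygen, O6, sits on ring carbon C11, and the cyano group sits on C12, opposite C11 across the ring. C3 is the ring carbon next to C11 and carries a hydrogen.

B: Which bonds must change to reach `C=CC[C@@H]1C=C(C#N)C=CC1=O`?

A: C3-C13 forms and O6-C7 breaks. C11-O6 rises to a double bond, and so does C7-C5, while C5-C13 drops to a single bond. The reacting atoms make a ring of six atoms at the transition state, in a chair shape.

B: What would one expect for the climb?

A: The forecaster reasoned that the barrier should hold the cost of reorganizing six electrons in a cycle plus a penalty for disturbing the ring's sextet. It thought the cyano group would pull electron density from O6 and C3, so that the barrier should go up slightly against an unsubstituted aryl ether.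

B: And for the energy of the step?

A: The forecaster argued that C3 would become tetrahedral and that the ring's stabilization would be lost. It expected the new carbonyl and the new carbon-carbon bond to repay only part of that, with some help expected from the cyano group conjugated with C9-C12. It therefore expected a mildly uphill step.

B: Fix the convention, then give the number.

A: Here it is: unless something else is named, an energy here is an electronic energy at ωB97M-V/def2-TZVP on geometries from B3LYP-D3(BJ)/def2-SVP in the gas phase, and a barrier is counted from the reactant at its lowest located minimum. For this saddle point the calculation gives a barrier of 40.8 kcal/mol in electronic energy above the reactant at its lowest located minimum at ωB97M-V/def2-TZVP//B3LYP-D3(BJ)/def2-SVP in the gas phase.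

B: How did the guess stand?

A: On the barrier, the blind forecast of 33.0 kcal/mol for the barrier in electronic energy above the reactant at its lowest located minimum at ωB97M-V/def2-TZVP//B3LYP-D3(BJ)/def2-SVP in the gas phase came out 7.8 kcal/mol too low.

B: And with other levels?

A: The calculation finds that on this one geometry the barrier in electronic energy above the reactant at its lowest located minimum in the gas phase comes to 34.9 kcal/mol at B3LYP-D3(BJ)/def2-SVP, 33.0 kcal/mol at B3LYP-D3(BJ)/def2-TZVP, 42.1 kcal/mol at M06-2X/def2-TZVP, 38.2 kcal/mol at PBE0-D3(BJ)/def2-SVP and 40.8 kcal/mol at ωB97M-V/def2-TZVP. Against the geometry's own level, going from B3LYP-D3(BJ)/def2-SVP to B3LYP-D3(BJ)/def2-TZVP//B3LYP-D3(BJ)/def2-SVP, in electronic energy in the gas phase, lowers the barrier by 2.0 kcal/mol. Next, going from B3LYP-D3(BJ)/def2-SVP to M06-2X/def2-TZVP//B3LYP-D3(BJ)/def2-SVP, in electronic energy in the gas phase, raises the barrier by 7.1 kcal/mol. Also, going from B3LYP-D3(BJ)/def2-SVP to PBE0-D3(BJ)/def2-SVP//B3LYP-D3(BJ)/def2-SVP, in electronic energy in the gas phase, raises the barrier by 3.3 kcal/mol.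

B: What of the two sides?

A: The calculation gives a reaction energy of 11.4 kcal/mol in electronic energy between the separate, relaxed molecules of the two sides at ωB97M-V/def2-TZVP//B3LYP-D3(BJ)/def2-SVP in the gas phase. On that quantity, the blind forecast of 6.0 kcal/mol for the reaction energy in electronic energy between the separate, relaxed molecules of the two sides at ωB97M-V/def2-TZVP//B3LYP-D3(BJ)/def2-SVP in the gas phase came out 5.4 kcal/mol too low.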